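In `COC(=O)O[C@@H]1C[C@H:9]2[C:3](=O)[O:8][C@@H:7]1[CH:6]=[CH:5]2>>O=[C:3]=[O:8].COC(=O)O[C@@H]1C[CH:9]=[CH:5][CH:6]=[CH:7]1`, C9 carries the carbonyl carbon C3 of a lactone and C7 carries its ring oxygen O8, while C5 and C6 are the two carbons of a double bond lying between C9 and C7. As drawn, from left to right, this step is a retro-Diels-Alder loss of carbon dioxide from the bicyclic adduct of a 2-pyrone and an alkene. The reactant is a bicyclic lactone with a methyl carbonate group on one ring carbon. Its skeleton has three bridges of two atoms each, and each ring of the skeleton has six atoms. C7 and C9 are the bridgeheads, each bearing one hydrogen. One bridge is C3 and O8, another is C5 and C6, and the third consists of a methylene bonded to C9 and the carbon with the methyl carbonate group bonded to C7. The product side holds carbon dioxide, built from C3, O8 and the carbonyl oxygen on C3, and a conjugated cyclohexadiene with the methyl carbonate group on a saturated ring carbon beside its methylene. Two bonds break: C9-C3 and C7-O8. No two atoms that are apart in the reactant are bonded in the products. O8-C3 rises to a double bond. In the carbon ring, C9-C5 rises to a double bond, C6-C7 rises to a double bond, and C5-C6 drops to a single bond. The comparison is of electronic energies in the gas phase; both levels are run on one set of geometries, from B3LYP-D3(BJ)/def2-SVP; a reaction energy is the difference between the separate, relaxed molecules of the two sides. At B3LYP-D3(BJ)/def2-SVP this step's reaction energy is -4.2 kcal/mol; at B3LYP-D3(BJ)/def2-TZVP it is -10.8 kcal/mol: a shift of -6.6 kcal/mol. For this class (384 counted steps), the median shift is -6.7 kcal/mol and eight of ten fall between -7.5 kcal/mol and -6.2 kcal/mol; this step is among those counted and lies inside that span. With a further step of this class in hand, the estimate of the reaction energy at B3LYP-D3(BJ)/def2-TZVP is the value at B3LYP-D3(BJ)/def2-SVP less 6.7 kcal/mol, give or take 0.8 kcal/mol (how far the span above reaches from its median); such a margin covers the move from one level to the other and says nothing of the error left at the second. Applied to this step, the rule turns -4.2 kcal/mol into -10.9 kcal/mol (less 6.7 kcal/mol); the value computed at B3LYP-D3(BJ)/def2-TZVP is -10.8 kcal/mol; the difference, 0.1 kcal/mol, is inside the margin.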